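Problem: for the step `C=C[C:2](N)=[O:9].[OH:8][CH2:4][CH3:6]>>[O:8]=[CH2:4].C=C[C:2](N)([OH:9])[CH3:6]`, how high is the barrier, and is the transition state early, central or late? The answer is wanted in the following convention. The saddle point and the energies are the RGD1 data set's: electronic energies at B3LYP-D3/TZVP in the gas phase, each side as the set optimised it, each molecule on its own. The set assigned the saddle point to this reaction with a trained classifier and reports no path followed from it at a DFT level. Bond orders (Wiberg, IAO basis) and IAO charges are ours, at B3LYP-D3(BJ)/def2-SVP on the set's geometries.

Solution. The drawn structures name the bonds. In the reactants the hydroxyl hydrogen H8 sits on O8, and the methyl carbon C6 sits on the methylene carbon C4. In the products the former H8 sits on O9 and C6 on C2. Two bonds form, C6-C2 and H8-O9. Two bonds break, C4-C6 and O8-H8. C4-O8 rises to a double bond and C2-O9 drops to a single bond. The reacting atoms form a ring of six atoms at the transition state.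

The forecaster reasoned that a saturated carbon bridging two carbons would be very poorly stabilised. It reasoned that the carbon-carbon bond to be broken would be strong and nonpolar. The hydrogen transfer was expected to help, but the forecaster judged that it could not pay for the methyl bridge. The forecaster thought that the amino group would make C2 a poorer target for C6. A very high barrier was therefore expected. The methyl group should sit roughly in the middle between its two carbons, and the hydrogen was expected between the two oxygens with its transfer more advanced.

For the height, the calculation gives a barrier above the separate reactants that comes to 69.8 kcal/mol. Against this, the blind forecast of 70.0 kcal/mol for the barrier lies 0.2 kcal/mol over the calculated value and counts as a hit. The two sides are set apart by a reaction energy that comes to 25.2 kcal/mol. The way back has a 44.6 kcal/mol reverse barrier above the separate products.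

For the geometry, the optimised saddle point shows 2.38 Å for C6-C2 and 1.02 Å for H8-O9 and 2.41 Å for C4-C6 and 1.48 Å for O8-H8 at the transition state. On the new carbon-carbon contact: the forecast of 2.15 Å for C6-C2 is 0.23 Å shorter than the calculated value. The forecast of 1.25 Å for H8-O9 is 0.23 Å longer than the calculated value.

How far has each bond come? In shares of bond order, C6-C2 has made 34% of its change in bond order, and H8-O9 has made 75% of its change in bond order. For the breaking pair, C4-C6 has made 72% of its change in bond order, and O8-H8 has made 76% of its change in bond order. On average the four forming and breaking bonds stand at 64% of their change in bond order. As to position, the transition state is late.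

The answer: a barrier of 69.8 kcal/mol above the separate reactants at B3LYP-D3/TZVP; a late transition state.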